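How high is the barrier for the ring closure of `[CH2:6]=[CH:1]/[CH:7]=[CH:2]/COC[C:4](=[CH2:3])CC#N` to `N#CC[C@@]12CCC=C[C@@H]1COC2`, and how far does that number differ from one level of theory to another?

Two new bonds are needed: C6-C3 forms and C2-C4 forms. None is broken outright. C3-C4 drops to a single bond, C6-C1 drops to a single bond, C7-C2 drops to a single bond, and C1-C7 rises to a double bond. In the reactant, C2, C7, C1 and C6 make up a diene, and C3 and C4 are the two ends of a separate double bond. A chain of a methylene group, the oxygen atom and a second methylene group links C2 to C4, and C4 also carries a methylene group bearing the cyano group. The product has a six-membered ring of C2, C7, C1, C6, C3 and C4, and C2-C4 is shared with a five-membered ring that holds the oxygen atom.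

The saddle point of this step and the minima on both sides were optimised at B3LYP-D3(BJ)/def2-SVP. Every other level in this answer is a single point on those geometries. Two questions are open. What do the barrier and the reaction energy come to at the level of the geometry? And what does each further level give for these two quantities?

What follows is electronic energy at B3LYP-D3(BJ)/def2-SVP in the gas phase wherever nothing else is named, with each barrier counted from the reactant at its lowest located minimum. For the climb to the saddle point, the calculation finds a barrier in electronic energy above the reactant at its lowest located minimum at B3LYP-D3(BJ)/def2-SVP in the gas phase that comes to 21.5 kcal/mol. The step as a whole has a reaction energy in electronic energy between the separate, relaxed molecules of the two sides at B3LYP-D3(BJ)/def2-SVP in the gas phase that comes to -35.3 kcal/mol.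

How high is the saddle point once the basis set is changed? The level to take up next keeps the functional of the geometry's level and has another basis set. Its single point yields a barrier in electronic energy above the reactant at its lowest located minimum at B3LYP-D3(BJ)/6-31G(d)//B3LYP-D3(BJ)/def2-SVP in the gas phase that comes to 20.4 kcal/mol. For the whole step it has a reaction energy in electronic energy between the separate, relaxed molecules of the two sides at B3LYP-D3(BJ)/6-31G(d)//B3LYP-D3(BJ)/def2-SVP in the gas phase that comes to -35.9 kcal/mol. Set against B3LYP-D3(BJ)/def2-SVP, B3LYP-D3(BJ)/6-31G(d)//B3LYP-D3(BJ)/def2-SVP lowers the barrier, counted from the reactant at its lowest located minimum, by 1.1 kcal/mol, both in electronic energy in the gas phase.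

What comes of another functional? Next stands a pair of levels that share one functional and differ in basis set. The first of this pair has a barrier in electronic energy above the reactant at its lowest located minimum at ωB97X-D/def2-SVP//B3LYP-D3(BJ)/def2-SVP in the gas phase that comes to 25.0 kcal/mol. Across the whole step, the same single point has a reaction energy in electronic energy between the separate, relaxed molecules of the two sides at ωB97X-D/def2-SVP//B3LYP-D3(BJ)/def2-SVP in the gas phase that comes to -44.3 kcal/mol. Set against B3LYP-D3(BJ)/def2-SVP, ωB97X-D/def2-SVP//B3LYP-D3(BJ)/def2-SVP raises the barrier, counted from the reactant at its lowest located minimum, by 3.5 kcal/mol, both in electronic energy in the gas phase. The second of the pair has a barrier in electronic energy above the reactant at its lowest located minimum at ωB97X-D/def2-TZVP//B3LYP-D3(BJ)/def2-SVP in the gas phase that comes to 26.9 kcal/mol. For the whole step there is a reaction energy in electronic energy between the separate, relaxed molecules of the two sides at ωB97X-D/def2-TZVP//B3LYP-D3(BJ)/def2-SVP in the gas phase that comes to -39.5 kcal/mol. Set against B3LYP-D3(BJ)/def2-SVP, ωB97X-D/def2-TZVP//B3LYP-D3(BJ)/def2-SVP raises the barrier, counted from the reactant at its lowest located minimum, by 5.4 kcal/mol, both in electronic energy in the gas phase.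

Two levels remain, each with a functional and a basis set of its own. The former assigns this saddle point a barrier in electronic energy above the reactant at its lowest located minimum at M06-2X/6-311+G(d,p)//B3LYP-D3(BJ)/def2-SVP in the gas phase that comes to 23.9 kcal/mol. The step as a whole then has a reaction energy in electronic energy between the separate, relaxed molecules of the two sides at M06-2X/6-311+G(d,p)//B3LYP-D3(BJ)/def2-SVP in the gas phase that comes to -38.4 kcal/mol. Set against B3LYP-D3(BJ)/def2-SVP, M06-2X/6-311+G(d,p)//B3LYP-D3(BJ)/def2-SVP raises the barrier, counted from the reactant at its lowest located minimum, by 2.5 kcal/mol, both in electronic energy in the gas phase. The latter assigns it a barrier in electronic energy above the reactant at its lowest located minimum at PBE0-D3(BJ)/def2-TZVP//B3LYP-D3(BJ)/def2-SVP in the gas phase that comes to 20.0 kcal/mol. Its figure for the whole step is a reaction energy in electronic energy between the separate, relaxed molecules of the two sides at PBE0-D3(BJ)/def2-TZVP//B3LYP-D3(BJ)/def2-SVP in the gas phase that comes to -42.5 kcal/mol. Set against B3LYP-D3(BJ)/def2-SVP, PBE0-D3(BJ)/def2-TZVP//B3LYP-D3(BJ)/def2-SVP lowers the barrier, counted from the reactant at its lowest located minimum, by 1.5 kcal/mol, both in electronic energy in the gas phase.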